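`[CH2:9]=[N+:8]=[N-:6].C[C:5]([N+](=O)[O-])=[CH2:2]>>C[C@@:5]1([N+](=O)[O-])[N:6]=[N:8][CH2:9][CH2:2]1`

`[CH2:9]=[N+:8]=[N-:6].C[C:5](C=O)=[CH2:2]>>C[C@@:5]1(C=O)[N:6]=[N:8][CH2:9][CH2:2]1`

The two reactions shown share their class: either one, taken from left to right as drawn, is a 1,3-dipolar cycloaddition of a diazo compound to an alkene.

The single change between the two structures is the group on C5: the nitro member carries a nitro group there, the formyl member a formyl group. The left-hand side of each reaction holds two separate molecules: the diazo compound, with its chain C9, N8, N6, and an alkene whose double bond C2-C5 joins the methylene end C2 to C5, which also bears a methyl group. The right-hand side holds one molecule, a five-membered ring of C5, N6, N8, C9 and C2. In both reactions, the right-hand side has two bonds absent from the left-hand side, C9-C2 and N6-C5, and these close the ring. C2-C5 drops to a single bond, and C9-N8 drops to a single bond. The changed group sits directly on C5, an atom whose bonds change: on the left-hand side at the alkene carbon, on the right-hand side at the ring carbon bonded to N6 and C2.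

Reaction energies are ranked with their signs, the more negative being the lower, and not ranked at 1.0 kcal/mol or less apart; for both members the reaction energy is taken between the separate, relaxed molecules of the two sides, right-hand side less left-hand side; the reaction energies compared are electronic ones, from the single level B3LYP-D3(BJ)/def2-SVP; in the solvent model no structure is relaxed again: reactants and products stand as optimised in the gas phase.

The nitro member's reaction energy in the gas phase amounts to -33.6 kcal/mol, the formyl member's to -29.5 kcal/mol; the two differ by 4.1 kcal/mol, with the nitro member the lower.

In a conductor-like polarizable continuum model of acetonitrile the reaction energy of the nitro member is -34.1 kcal/mol and that of the formyl member -30.0 kcal/mol; the difference comes to 4.1 kcal/mol, and the lower value belongs to the nitro member.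

Subtracting the nitro member's reaction energy from the formyl member's gives the energy of a formal exchange: the formyl member's reaction forwards, the nitro member's backwards.

As the medium changes, the nitro member's reaction energy shifts by -0.5 kcal/mol, the formyl member's by -0.5 kcal/mol: the difference stays at +4.1 kcal/mol, the same to the tenth.

The count for this class covers 132 pairs built from 150 reactions: the median sizes are 1.6 kcal/mol for the shift of a reaction energy and 0.6 kcal/mol for the change of a difference; in eight pairs out of ten the change stays at 1.3 kcal/mol or less; 92 pairs can be ranked in the gas phase, and in the conductor-like model of acetonitrile the ranking is unchanged in 84, reversed in none and lost, as too close, in 8; this pair is part of that count.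

If the pair is a new one of this class, estimate the difference in the conductor-like model of acetonitrile by the one in the gas phase; eight times out of ten the two lie within 1.3 kcal/mol; the lower member stays the lower in 84 of 92 pairs that can be ranked; for a single reaction energy the median shift is 1.6 kcal/mol, two times the difference's 0.6 kcal/mol or more; what is measured is the change of medium, not the error of the continuum model.

In this pair the difference is the same to the tenth at both settings, within the rule's 1.3 kcal/mol; in the gas phase as in the conductor-like model of acetonitrile, the lower reaction energy belongs to the nitro member.

How often such an estimate holds was counted on some computed cases of the class; for further cases it may hold less often.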